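The bonds to be made in `COC[C:4]#[N+:1][S-:2].Fc1cccc([CH:9]=[O:5])c1>>COC[C:4]1=[N:1][S:2][C@@H:9](c2cccc(F)c2)[O:5]1` are C4-O5 and S2-C9. No bond is drawn as breaking outright. O5-C9, the double bond of the aldehyde group, drops to a single bond. C4-N1 is drawn as a triple bond on the left of the arrow and as a double bond on the right.

The step drawn here, read from left to right, is a 1,3-dipolar cycloaddition of a nitrile sulfide to a carbonyl group.

In the nitrile sulfide, C4 carries the methoxymethyl group and is bonded to N1, and N1 is bonded to S2; N1 bears the formal positive charge and S2 the formal negative charge. In the aldehyde, C9 carries a hydrogen and the fluorophenyl ring, and O5 is its only other neighbour. The product has a five-membered ring. Going round it, C4 is joined to N1, N1 to S2, S2 to C9, C9 to O5 and O5 back to C4. Each of the two new bonds links one molecule to the other, C4-O5 at one side of the ring and S2-C9 at the other. The methoxymethyl group stays on C4 and the fluorophenyl ring stays on C9.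

Three things stay open here: where the transition state lies, how high it stands, and how far the bond changes have come there. Throughout, unless the sentence names something else, read every energy as electronic energy at B3LYP-D3(BJ)/def2-SVP in the gas phase and every barrier as measured from the complex of the two partners. The bond orders are of Wiberg's kind, in the IAO basis. The path runs in one stage.

The two distances to read along the path are those of C4-O5 and S2-C9, the bonds that have to form. 3% into the stretch of the path in which the bonds change, the electronic energy at B3LYP-D3(BJ)/def2-SVP in the gas phase stands at 3.3 kcal/mol above the complex of the two partners; C4-O5 is 2.49 Å long (bond order 0.04), S2-C9 is 2.91 Å long (0.10).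

Where does the transition state lie? The transition state is reached at 47% of the stretch of the path in which the bonds change. How high is the barrier there? The calculation gives a barrier of 11.4 kcal/mol above the complex of the two partners, in electronic energy at B3LYP-D3(BJ)/def2-SVP in the gas phase. Beside it stands a barrier of 12.4 kcal/mol above the complex of the two partners, in electronic energy at ωB97M-V/def2-TZVP//B3LYP-D3(BJ)/def2-SVP in the gas phase.

How far have the bond changes come at that saddle point? Judged by how far the bond changes have come at the transition state, 36% on average (under 40% early, over 60% late), the transition state is early; the per cent of the stretch says where it lies on the way, which is another measure. The atoms to look at are again C4 and O5, and S2 and C9. 47% into the stretch of the path in which the bonds change, the electronic energy at B3LYP-D3(BJ)/def2-SVP in the gas phase stands at 11.4 kcal/mol above the complex of the two partners; C4-O5 is 1.91 Å long (bond order 0.35), S2-C9 is 2.56 Å long (0.37).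

The point at 47% of that stretch is not the path's end: its energy stands 30.5 kcal/mol above the minimum at the product end of the path. For the step as drawn, the calculation finds a reaction energy of -19.1 kcal/mol between the minima at the two ends of the path, in electronic energy at B3LYP-D3(BJ)/def2-SVP in the gas phase. This step's reaction energy is better taken from ωB97M-V/def2-TZVP, which on the same geometries gives -29.1 kcal/mol.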